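Two bonds have to be made in `Br[C:5]#[N+:6][O-:9].CC[CH:3]=[S:2]>>CC[C@H:3]1[O:9][N:6]=[C:5](Br)[S:2]1`: C5-S2 and O9-C3, and no bond has to be broken outright. The step drawn here, read from left to right, is a 1,3-dipolar cycloaddition of a nitrile oxide to a thiocarbonyl group. The nitrile oxide `[O-:9][N+:6]#[C:5]Br` carries bromine on C5, and C5 is triple-bonded to N6, which bears a formal positive charge; O9, bonded to N6, bears a formal negative charge. The thiocarbonyl partner `CC[CH:3]=[S:2]` is propanethial, in which C3 carries an ethyl group and one hydrogen and is double-bonded to S2. The product `CC[C@H:3]1[O:9][N:6]=[C:5](Br)[S:2]1` is a neutral five-membered ring in which C3, O9, N6, C5 and S2 stand in that sequence. S2-C3 drops to a single bond, and C5-N6 is the ring's one double bond. In the ring, C5 bears bromine, and C3 is a stereocentre bearing the ethyl group and the hydrogen, drawn as one enantiomer. Each reaction energy is taken between the separate, relaxed molecules of the two sides; all energies are electronic energies in the gas phase; only the level of the energy changes: the geometries are those of B3LYP-D3(BJ)/def2-SVP. The reaction energy of this step is -48.4 kcal/mol at B3LYP-D3(BJ)/def2-SVP, -47.0 kcal/mol at B3LYP-D3(BJ)/def2-TZVP: the reaction energy shifts by +1.4 kcal/mol. For this class (71 counted steps), the median shift is +2.3 kcal/mol, with eight of ten between +1.0 kcal/mol and +3.2 kcal/mol; this step, one of those counted, lies inside that span. On a further step of the class, add 2.3 kcal/mol to its reaction energy at B3LYP-D3(BJ)/def2-SVP to estimate the one at B3LYP-D3(BJ)/def2-TZVP; the margin is 1.3 kcal/mol, as far as that span reaches from the median; it is the shift's spread that the margin measures: how near either level comes to the true value is another matter. For this step the rule yields -48.4 kcal/mol plus 2.3 kcal/mol, that is -46.1 kcal/mol, against -47.0 kcal/mol at B3LYP-D3(BJ)/def2-TZVP; the difference, 0.9 kcal/mol, is inside the margin. This step's reaction energy is better taken from ωB97M-V/def2-TZVP, which on the same geometries gives -55.9 kcal/mol.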